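In `CC(=O)O/[CH:3]=[CH:1]/[CH:5]=[CH:6]/CCC[CH:8]=[CH2:2]>>CC(=O)O[C@@H:3]1[CH2:2][C@@H:8]2CCC[C@@H:6]2[CH:5]=[CH:1]1`, the ester group is attached through its oxygen to C3. C3 is double-bonded to C1, C1 is singly bonded to C5, and C5 is double-bonded to C6. C6 carries a chain of three methylene carbons. That chain ends at C8, and C8 is double-bonded to the methylene end C2. C1 and C5 each carry only hydrogen besides their carbon neighbours.

The step drawn here, read from left to right, is an intramolecular Diels-Alder reaction.

The bonds that form are C6-C8 and C3-C2. C5-C1 rises to a double bond, while C6-C5, C1-C3 and C8-C2 each drop to a single bond. The drawn product holds a five-membered ring fused to a six-membered ring.

From the structures the forecaster reasoned that the tether would hold C8 near C6, and that C2 would have to reach across to C3. It reasoned that the alkene would exert no strong electronic pull on C3-C2. The forecaster expected C6-C8 to change before C3-C2. It expected a path of one stage, with no intermediate. The transition state should sit midway along the path. The forecaster thought the ester oxygen would activate the four-carbon unit only weakly. The forecaster judged that the tether would lower an otherwise ordinary thermal barrier somewhat.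

Turning to the calculation, the level is B3LYP-D3(BJ)/def2-SVP in the gas phase, the energies are given in electronic energy and a barrier is counted from the minimum at the reactant end of the path, unless something else is named. By bond order is meant the Wiberg bond order in the IAO basis.

Where does the transition state lie? 45% of the stretch of the path in which the bonds change lies before the transition state. C6-C8 and C3-C2 are the bonds to read here, and the point at 45% of the stretch of the path in which the bonds change has an electronic energy at B3LYP-D3(BJ)/def2-SVP in the gas phase of 18.5 kcal/mol above the minimum at the reactant end of the path, with 2.29 Å for C6-C8 (bond order 0.33), 2.18 Å for C3-C2 (0.39).

How high is the barrier? The calculation gives a 23.0 kcal/mol barrier at ωB97M-V/def2-TZVP//B3LYP-D3(BJ)/def2-SVP in the gas phase, in electronic energy, above the minimum at the reactant end of the path. Beside it stands an 18.5 kcal/mol barrier at B3LYP-D3(BJ)/def2-SVP in the gas phase, in electronic energy, above the minimum at the reactant end of the path. The blind forecast of 27.0 kcal/mol for the barrier in electronic energy above the minimum at the reactant end of the path at B3LYP-D3(BJ)/def2-SVP in the gas phase proved 8.5 kcal/mol too high.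

How far have the bond changes come at the transition state? The blind forecast that the transition state would be central does not hold: judged by how far the bond changes have come at the transition state, 36% on average (under 40% early, over 60% late), the transition state is early; the per cent of the stretch says where it lies on the way, which is another measure.

Do C6-C8 and C3-C2 change together or one after the other? At the transition state, C3-C2 and C6-C8 are about equally far along. C6-C8 is half changed at 55% of the stretch of the path in which the bonds change, and C3-C2 is half changed at 52% of that stretch. Concerning the sequence, the blind forecast that C6-C8 would change before C3-C2 along the path has the numbers leaning against it: they put C3-C2 slightly ahead, though not by enough on every measure for a firm call.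

As for the course of the path, the forecast that the path would run in one stage holds: the path runs in one stage.

C6-C8 and C3-C2 remain the bonds to read, and the point at 97% of the stretch of the path in which the bonds change has an electronic energy at B3LYP-D3(BJ)/def2-SVP in the gas phase of 21.7 kcal/mol below the minimum at the reactant end of the path, with 1.72 Å for C6-C8 (bond order 0.91), 1.63 Å for C3-C2 (0.94). At 97% of that stretch the path is not yet at its end: the energy there lies 14.6 kcal/mol above the minimum at the product end of the path. For the whole step the calculation finds a -36.3 kcal/mol reaction energy at B3LYP-D3(BJ)/def2-SVP in the gas phase, in electronic energy, between the minima at the two ends of the path.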